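Bonds to account for in `C[C@]1([N+](=O)[O-])C[C@@:8]2(C)[N:4]=[CH:3][C@@H:1]1[N:9]=[N:6]2>>C[C@]1([N+](=O)[O-])C[C:8](C)=[N:4][CH:3]=[CH:1]1.[N:9]#[N:6]`: C8-N6 and N9-C1 break, while C8-N4, C1-C3 and N6-N9 each gain bond order between atoms already joined. As drawn, from left to right, this step is a retro-Diels-Alder loss of dinitrogen from the bicyclic adduct of an azine and an alkene.

Note to self on the reactant: C8 and C1 are the bridgeheads of a bicycle, linked by three bridges of two atoms each. One bridge is N4 and C3, joined by a double bond, with one hydrogen on C3. The second is N9 and N6, also joined by a double bond, with N9 on C1 and N6 on C8. The third is a methylene group on C8 and a quaternary carbon on C1, and that quaternary carbon carries a methyl group and a nitro group. C8 bears a methyl group, and C1 bears one hydrogen.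

With both bridgehead bonds to nitrogen gone, N6 and N9 leave as dinitrogen, joined by a triple bond. The other product is a six-membered ring with one nitrogen. In it, C8-N4 rises to a double bond, C1-C3 rises to a double bond, and C3-N4 drops to a single bond.

Electronic energies in the gas phase, barriers from the reactant at its lowest located minimum; both levels on geometries from B3LYP-D3(BJ)/def2-SVP. +0.4 kcal/mol: by so much this step's barrier moves from B3LYP/def2-SVP, 6.6 kcal/mol, to B3LYP-D3(BJ)/def2-SVP, 7.0 kcal/mol. That move has a median of +0.3 kcal/mol in its class (376 steps computed alike) and runs from +0.1 kcal/mol to +0.6 kcal/mol in eight of ten: this step lies inside that span. In the median the class hardly moves, by +0.3 kcal/mol: what matters is the allowance; take the barrier at B3LYP/def2-SVP of a next step computed alike and add the median of its class; the barrier at B3LYP-D3(BJ)/def2-SVP should lie within 0.3 kcal/mol of that: in the class itself that held for eight of ten or more of the steps. On this step itself the barrier at B3LYP/def2-SVP lies 0.4 kcal/mol from the one at B3LYP-D3(BJ)/def2-SVP; the median added brings it to 6.9 kcal/mol, 0.1 kcal/mol away: within the allowance. This step is itself among the 376 steps counted.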